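`C[C@@H:6]([CH:4]=[CH2:5])[CH2:8][C:3](F)=[CH2:2]`

C5-C2 has to be made and C6-C8 has to be broken in this step: `C[C@@H:6]([CH:4]=[CH2:5])[CH2:8][C:3](F)=[CH2:2]>>C/[CH:6]=[CH:4]/[CH2:5][CH2:2][C:3](F)=[CH2:8]`. A sceptic counts atoms before anything else, so read the chain as drawn. C5 is the methylene end of a vinyl group, joined through C4 to C6. C6 carries the methyl group and is tied to C8. C8 is a methylene link to C3, and C3 bears the fluorine and the second methylene end, C2. The two ends that must meet, C5 and C2, are joined in the reactant through C4, C6, C8 and C3. The drawing also moves both double bonds. C4-C6 rises to a double bond, and C8-C3 rises to a double bond. C5-C4 drops to a single bond, and C3-C2 drops to a single bond. The fluorine stays on C3 and the methyl group stays on C6.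

The step drawn here, read from left to right, is a Cope rearrangement.

A name is still only a name, so the atoms have to be followed along the computed path. Terms come first: unless something else is named, an energy here is an electronic energy at B3LYP-D3(BJ)/def2-SVP in the gas phase and a barrier is counted from the minimum at the reactant end of the path. Bond orders are Wiberg bond orders in the IAO basis.

At the opening of the stretch, how far apart are C5 and C2, and what does C6-C8 carry? 3% of the way along the stretch of the path in which the bonds change, the electronic energy at B3LYP-D3(BJ)/def2-SVP in the gas phase lies 16.7 kcal/mol above the minimum at the reactant end of the path; C5-C2 measures 2.64 Å (bond order 0.04), C6-C8 measures 1.66 Å (0.90).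

The next stop is the top of the path, with C5, C2, C6 and C8 still the atoms to watch. Where along the stretch does the transition state lie? The transition state is reached at 50% of the stretch of the path in which the bonds change. And how high is it? The climb comes out as a 36.9 kcal/mol barrier at B3LYP-D3(BJ)/def2-SVP in the gas phase, in electronic energy, above the minimum at the reactant end of the path. Beside it stands a 43.3 kcal/mol barrier at ωB97M-V/def2-TZVP//B3LYP-D3(BJ)/def2-SVP in the gas phase, in electronic energy, above the minimum at the reactant end of the path.

A height leaves the bonds themselves open. In bond order, where do C5-C2 and C6-C8 stand at the saddle point, taken as a pair? At the transition state the two forming and breaking bonds stand, on average, at 49% of their change in bond order; under 40% counts as early and over 60% as late, so it is central; the per cent of the stretch measures something else, the place on the way. Along the path the bonds change in one stage. At the saddle point the reacting atoms form a ring of six atoms, in a boat, and the ring runs through C5, C4, C6, C8, C3 and C2.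

One demand remains, the far side of the stretch. What bond order does C5-C2 carry there, and what is left of C6-C8? 98% of the way along the stretch of the path in which the bonds change, the electronic energy at B3LYP-D3(BJ)/def2-SVP in the gas phase lies 15.6 kcal/mol above the minimum at the reactant end of the path; C5-C2 measures 1.65 Å (bond order 0.91), C6-C8 measures 2.61 Å (0.04). From the point at 98% of that stretch the energy has 17.8 kcal/mol yet to fall to the minimum at the product end of the path. For the whole step the calculation gives a -2.2 kcal/mol reaction energy at B3LYP-D3(BJ)/def2-SVP in the gas phase, in electronic energy, between the minima at the two ends of the path.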